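`CC(C)(C)c1ccc(-[c:4]2[n:9][s:7][c:2](=O)[o:1]2)s1`

Read from the drawing, C4 carries a thiophene ring through one of the carbons next to that ring's sulfur, and the other carbon next to the same sulfur carries a tert-butyl group: `CC(C)(C)c1ccc(-[c:4]2[n:9][s:7][c:2](=O)[o:1]2)s1>>CC(C)(C)c1ccc([C:4]#[N+:9][S-:7])s1.O=[C:2]=[O:1]`. As drawn, from left to right, this step is a loss of carbon dioxide from a 1,3,4-oxathiazol-2-one to a nitrile sulfide.

The reactant holds two rings of five atoms each, linked by one single bond, and it carries no formal charges. The thiophene sulfur has no label and is a separate atom from S7. In the other ring, C4 has N9 and O1 as neighbours, and N9 is bonded to S7. C2 is bonded to S7 and to O1, and it carries a carbonyl oxygen outside the ring, an atom with no label. Neither C4 nor C2 bears a hydrogen, and the thiophene is the one substituent on C4.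

Two molecules stand on the product side. One is the nitrile sulfide, an open chain of C4, N9 and S7 attached to the thiophene. C4-N9 is a triple bond there, N9 carries a formal positive charge, and S7, the end atom of the chain, carries a formal negative charge. The other molecule is carbon dioxide, in which C2 has a double bond to O1 and a double bond to the former carbonyl oxygen. The bonds gone on the product side are C4-O1 and S7-C2, two breaks in the one ring. No pair of atoms is bonded on the product side that stood apart in the reactant.

By reaction energy is meant the difference between the separate, relaxed molecules of the two sides; all energies are electronic energies in the gas phase; both levels are run on one set of geometries, from B3LYP-D3(BJ)/def2-SVP. From M06-2X/def2-TZVP to ωB97M-V/def2-TZVP this step's reaction energy goes from 16.9 kcal/mol to 21.9 kcal/mol; the shift is +5.0 kcal/mol. In this class, with 261 steps counted, the shift has a median of +4.7 kcal/mol, eight of ten from +4.4 kcal/mol to +5.0 kcal/mol; this step, one of those counted, lies at the upper end of that span. For a further step in this class, add 4.7 kcal/mol to the value at M06-2X/def2-TZVP, and the result estimates that step's reaction energy at ωB97M-V/def2-TZVP, usually to within 0.3 kcal/mol (how far that span reaches from its median); that margin is on the change of level alone. On this step: 16.9 kcal/mol plus 4.7 kcal/mol gives 21.6 kcal/mol; the value computed at ωB97M-V/def2-TZVP is 21.9 kcal/mol; the two values lie 0.3 kcal/mol apart, inside the margin.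

How often such an estimate holds was counted on some computed cases of the class; for further cases it may hold less often.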